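`C[C:5]#[N+:8][CH2-:2].C/[CH:9]=[CH:1]\C=O`

Two bonds have to be made, C5-C9 and C2-C1, and no bond has to be broken, in the step drawn as `C[C:5]#[N+:8][CH2-:2].C/[CH:9]=[CH:1]\C=O>>C[C:5]1=[N:8][CH2:2][C@H:1](C=O)[C@@H:9]1C`. As drawn, from left to right, this step is a 1,3-dipolar cycloaddition of a nitrile ylide to an alkene. The partner `[CH2-:2][N+:8]#[C:5]C` has a methyl group on C5, a formal positive charge on N8 and a formal negative charge on the methylene end C2. The partner `C/[CH:9]=[CH:1]\C=O` has a methyl group on C9 and a formyl group on C1, and its double bond joins C9 to C1. Read across the drawing, C5, N8 and C2 form a chain of three atoms; C5 is the atom that gains C9, and C2 is the atom that gains C1. In `C[C:5]1=[N:8][CH2:2][C@H:1](C=O)[C@@H:9]1C`, C9-C1 drops to a single bond, and the link between C5 and N8, drawn triple on the left, is drawn double on the right, with both formal charges gone. The product holds a five-membered ring with one nitrogen atom in it. The formyl group stays on C1 and the methyl group stays on C9. The transition state has the s-cis shape: the non-reacting carbonyl group on C1 has its oxygen on the same side of its bond to C1 as the double bond C9-C1.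

From here on, what follows is electronic energy at B3LYP-D3(BJ)/def2-SVP in the gas phase, with each barrier counted from the complex of the two partners, wherever nothing else is named. The bond orders are of Wiberg's kind, in the IAO basis. The two distances to read along the path are C5-C9 and C2-C1. At 25% of the stretch of the path in which the bonds change, the electronic energy at B3LYP-D3(BJ)/def2-SVP in the gas phase is 1.7 kcal/mol above the complex of the two partners, with C5-C9 at 2.35 Å (bond order 0.24), C2-C1 at 2.83 Å (0.11). Where does the transition state lie? The transition state is reached at 26% of the stretch of the path in which the bonds change. How far have the bond changes come there? Judged by how far the bond changes have come at the transition state, 16% on average (under 40% early, over 60% late), the transition state is early; the per cent of the stretch says where it lies on the way, which is another measure. How high does that saddle point stand? The calculation finds a 1.8 kcal/mol barrier in electronic energy above the complex of the two partners at B3LYP-D3(BJ)/def2-SVP in the gas phase. Right beside it stands a 3.1 kcal/mol barrier in electronic energy above the complex of the two partners at ωB97M-V/def2-TZVP//B3LYP-D3(BJ)/def2-SVP in the gas phase. The path runs in two stages through a single transition state, with no minimum between them.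

Then C5-C9 and C2-C1 are the distances to read once more. At 49% of the stretch of the path in which the bonds change, the electronic energy at B3LYP-D3(BJ)/def2-SVP in the gas phase is 3.6 kcal/mol below the complex of the two partners, with C5-C9 at 1.98 Å (bond order 0.59), C2-C1 at 2.54 Å (0.32). The path goes on beyond the point at 49% of that stretch: the energy there is still 57.6 kcal/mol above the minimum at the product end of the path. The calculation gives a reaction energy of -61.2 kcal/mol in electronic energy between the minima at the two ends of the path at B3LYP-D3(BJ)/def2-SVP in the gas phase. Do C5-C9 and C2-C1 change together or one after the other? Along the path C2-C1 lags behind C5-C9. C5-C9 has made half of its change by 44% of the stretch of the path in which the bonds change, and C2-C1 has made half of its change by 64% of that stretch. For steps of this kind the more reliable ωB97M-V/def2-TZVP puts the reaction energy about 8 kcal/mol lower than B3LYP-D3(BJ)/def2-SVP does, which would make it about -69 kcal/mol for this step.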